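What can be read off the drawing before any number is asked for? The reactant `C/N=[C:4]1\[CH:6]=[N:5][C:7]1(C)O` is a ring of four atoms: C4, C6, N5 and C7. C7 carries a methyl group and a hydroxyl group. C4 carries an exocyclic double bond to a nitrogen that bears a methyl group. C6 has one hydrogen and is drawn with a double bond to N5. The product `CN=[C:4]=[CH:6]/[N:5]=[C:7](\C)O` is an open chain.

Which bonds have to change to get there? C7-C4 breaks, and that alone opens the ring. C6-C4 rises to a double bond, C6-N5 drops to a single bond, and C7-N5 rises to a double bond. C4 then stands between two double bonds, one to C6 and one to the exocyclic nitrogen. The reacting atoms form a ring of four atoms at the transition state.

What would one say from the structures alone? The forecaster reasoned that nothing beyond this one cleavage and the shift of the double bonds takes place, so the path should have a single transition state and no intermediate. The forecaster argued that the opening of the small ring to a conjugated chain should release much energy. It reasoned that the oxygen and the methyl group on C7 would stabilise positive character growing there, while the nitrogen on C4 could take up electron density at the other end. The forecaster concluded that this polarisation should put the barrier below that of a plain hydrocarbon ring opening. On position, the forecaster thought that the energy release should pull the transition state toward the reactant, but it reasoned that the twisting of the ends and the rebuilding at C4 would push it back, and the guess was central.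

Two conventions have to be fixed before the path can be followed. On energies, what follows is electronic energy at B3LYP-D3(BJ)/def2-SVP in the gas phase wherever nothing else is named, with each barrier counted from the minimum at the reactant end of the path. On the electronic measures, charges are IAO charges and bond orders are Wiberg bond orders in the IAO basis.

How does the breaking bond stand on the way up? The calculation gives this answer for the ring bond: at 25% of the stretch of the path in which the bonds change the electronic energy at B3LYP-D3(BJ)/def2-SVP in the gas phase is 14.3 kcal/mol above the minimum at the reactant end of the path, with C7-C4 at 1.76 Å (bond order 0.78).

How high is the top? The calculation gives a 28.8 kcal/mol barrier in electronic energy above the minimum at the reactant end of the path at B3LYP-D3(BJ)/def2-SVP in the gas phase. Beside it, on the same geometries, stands a 34.1 kcal/mol barrier in electronic energy above the minimum at the reactant end of the path at ωB97M-V/def2-TZVP//B3LYP-D3(BJ)/def2-SVP in the gas phase. On the height: the blind forecast of 24.0 kcal/mol for the barrier in electronic energy above the minimum at the reactant end of the path at B3LYP-D3(BJ)/def2-SVP in the gas phase lies 4.8 kcal/mol under the calculated value.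

Where on the path is that top? According to the calculation, the transition state lies at 65% of the stretch of the path in which the bonds change. On the position: the blind forecast that the transition state would be central does not hold: judged by how far the bond changes have come, the transition state is late.

What is left of the ring bond near the product end? There, in the calculation, at 96% of the stretch of the path in which the bonds change the electronic energy at B3LYP-D3(BJ)/def2-SVP in the gas phase is 19.8 kcal/mol above the minimum at the reactant end of the path, with C7-C4 at 2.42 Å (bond order 0.11).

Is there any pause between the two ends? On the shape of the path: the blind forecast that the path would run in one stage holds: the path runs in one stage.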